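Which bonds change in the step `Clc1ccc([C:7](=[O:6])[SiH3:4])cc1>>Clc1ccc([C:7][O:6][SiH3:4])cc1`, and what margin belongs on a further step of its class?

On the left, C7 bears three groups: O6 through a double bond, the silyl group through Si4, and a benzene ring that carries chlorine para to C7. The step drawn here, read from left to right, is a 1,2-shift of silicon from carbon to oxygen in an acylsilane.

The reactant `[O:6]=[C:7]([SiH3:4])c1ccc(Cl)cc1` is a carbonyl compound whose carbonyl carbon C7 is bonded directly to silicon. Si4 bears three hydrogens beside C7, and O6 is terminal, bonded to C7 alone. The product `[SiH3:4][O:6][C:7]c1ccc(Cl)cc1` is a carbene with a silyloxy group: C7 is drawn with two single bonds, one to the ring and one to O6, and with no hydrogen. O6 stands between C7 and Si4, and Si4 bears three hydrogens beside O6. New on the product side is Si4-O6; gone is Si4-C7. C7-O6 drops to a single bond. Both molecules are neutral, with no formal charge on any atom.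

All energies are electronic energies in the gas phase; the geometries come from B3LYP-D3(BJ)/def2-SVP and stay the same at both levels; a reaction energy is the difference between the reactant and the product, each at its lowest located minimum. For this step the calculation gives a reaction energy of 25.2 kcal/mol at M06-2X/def2-TZVP and of 25.9 kcal/mol at ωB97M-V/def2-TZVP: a shift of +0.7 kcal/mol. In this class, with 105 steps counted, the shift has its median at +0.6 kcal/mol; +0.3 kcal/mol to +0.8 kcal/mol holds eight of ten; among those counted, this step lies inside that span. As to a further step of the class, the reaction energy at ωB97M-V/def2-TZVP is estimated as the one at M06-2X/def2-TZVP plus 0.6 kcal/mol, give or take 0.3 kcal/mol, that span's farthest reach from its median; it is the shift's spread that the margin measures: how near either level comes to the true value is another matter. For this step the rule yields 25.2 kcal/mol plus 0.6 kcal/mol, that is 25.8 kcal/mol, against 25.9 kcal/mol at ωB97M-V/def2-TZVP; the difference, 0.1 kcal/mol, is inside the margin.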